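`C=[C:2]1O[CH:6]=[CH:9][NH:8]1`

C2-C6 has to form and N8-C2 has to break, in the step `C=[C:2]1O[CH:6]=[CH:9][NH:8]1>>[H]/[N:8]=[CH:9]/[C@H:6]1O[C:2]1=C`. What is called its class here: steps of two public data sets, computed anew, whose bonds form, break and change in order between the same elements and in the same pattern as this one's.

The reactant is a five-membered ring, and going round it the atoms are C2, the ring oxygen, C6, C9 and N8. C2 is the carbon between the two heteroatoms: it has the ring oxygen on one side, N8 on the other, and outside the ring a double bond to a methylene group, a terminal carbon with two hydrogens. C6 and C9 are the two ring carbons joined by a double bond, each with one hydrogen. C6 is bonded to the ring oxygen, C9 to N8. N8 carries one hydrogen and has two ring neighbours, C2 and C9. The molecule has no charge and no other substituent. The ring oxygen is bonded to C2 and C6 on both sides of the arrow.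

C2-C6 forms, between two atoms that are joined through the oxygen in the reactant. N8-C2 breaks, and that opens the five-membered ring at nitrogen. C6-C9 drops to a single bond and N8-C9 rises to a double bond. At the saddle point the reacting atoms form a ring of four atoms, in the sequence C2, C6, C9, N8. Every hydrogen stays on the atom that carries it in the reactant. The product has a new three-membered ring of C2, C6 and the oxygen, with the methylene group on C2. C6 bears one hydrogen and an imine group, in which C9 has one hydrogen and N8 ends the chain with its own hydrogen. C6 is drawn as a stereocentre, and the imine double bond with a defined geometry.

Electronic energies in the gas phase, barriers from the minimum at the reactant end of the path; both levels on geometries from B3LYP-D3(BJ)/def2-SVP. This step's barrier is 85.3 kcal/mol at M06-2X/def2-TZVP and 84.2 kcal/mol at ωB97M-V/def2-TZVP: it moves by -1.1 kcal/mol. The 196 steps of its class computed alike show -1.6 kcal/mol in the median for that change, eight of ten between -2.2 kcal/mol and 0.0 kcal/mol: this step lies inside that span. In eight of ten or more of these steps the class's median, added to the barrier at M06-2X/def2-TZVP, gave the barrier at ωB97M-V/def2-TZVP to within 1.6 kcal/mol: on a next step of the class computed alike allow for that much. For this step the sum is 83.7 kcal/mol and the barrier at ωB97M-V/def2-TZVP 84.2 kcal/mol: 0.5 kcal/mol apart, within the allowance; with nothing added the two barriers lie 1.1 kcal/mol apart; this step is one of the 196 steps counted.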